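`Brc1ccc(/[CH:6]=[CH:8]/[CH2:1][B:7]2OCCO2)cc1>>Brc1ccc([C@H:6]([CH:8]=[CH2:1])[B:7]2OCCO2)cc1`

`c1ccc(/[CH:6]=[CH:8]/[CH2:1][B:7]2OCCO2)nc1>>c1ccc([C@@H:6]([CH:8]=[CH2:1])[B:7]2OCCO2)nc1`

As drawn, from left to right, either reaction is a 1,3-borotropic shift of an allylboron compound.

The 4-bromophenyl member and the 2-pyridyl member share the same core: a three-carbon chain running C1, C8, C6, with a double bond between C8 and C6 and a methylene carbon at C1. In both starting materials, boron B7 stands on C1 and an aromatic ring stands on C6. The boron is part of a glycol ester. This ring has five members: boron, two oxygens and two carbons, and it stays intact throughout.

In both reactions, B7-C6 forms and B7-C1 breaks, which carries the boron from one end of the chain to the other. C1-C8 rises to a double bond, and C8-C6 drops to a single bond.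

The one group changed is the aromatic ring on C6. The 4-bromophenyl member has a benzene ring with bromine on the carbon opposite the point of attachment. The 2-pyridyl member has a pyridine ring, joined through the carbon next to the ring nitrogen. Either way, the group sits directly on C6, the atom that takes up the new bond to boron, and two atoms along the chain from C1.

In each product, C6 carries a hydrogen, the aromatic ring and the boron ester, and C8 and C1 make up a terminal vinyl group. C6 is now a stereocentre.

The level B3LYP-D3(BJ)/def2-SVP and the gas phase apply to every barrier here; no structure is optimised anew for the other kind of energy: geometries and harmonic frequencies are those of B3LYP-D3(BJ)/def2-SVP; a barrier means, for both members, the height above the reactant at its lowest located minimum; no lower barrier is named where the two lie within 1.0 kcal/mol; 298.15 K and 1 atm, ideal gas, are the conditions of the free energies.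

The barriers in electronic energy are 42.0 kcal/mol for the 4-bromophenyl member and 40.6 kcal/mol for the 2-pyridyl member: the 2-pyridyl member has the lower barrier, by 1.4 kcal/mol.

In free energy one finds a barrier of 44.1 kcal/mol for the 4-bromophenyl member and of 42.4 kcal/mol for the 2-pyridyl member; the 2-pyridyl member's is the lower by 1.7 kcal/mol.

The change from electronic energy to free energy moves the 4-bromophenyl member's barrier by +2.1 kcal/mol and the 2-pyridyl member's by +1.8 kcal/mol; taken as the 2-pyridyl member's barrier less the 4-bromophenyl member's, the gap is -1.4 kcal/mol in electronic energy and -1.7 kcal/mol in free energy, a move of 0.3 kcal/mol.

Across 90 counted pairs of 91 reactions in this class, a single barrier moves by a median of 2.5 kcal/mol, the gap of a pair by a median of 0.6 kcal/mol, signs left aside; eight of ten gaps stay within 1.0 kcal/mol; counted over the 56 pairs whose gap is called in electronic energy: the same order in free energy in 52, the other order in none, too close to call in 4; this pair is among those counted.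

Should a further pair of this class come up, the gap in electronic energy carries over to free energy as it is, within 1.0 kcal/mol in eight cases of ten; against a gap's 0.6 kcal/mol, a barrier's own median move is 2.5 kcal/mol: twice as much or more; how true the harmonic treatment is lies outside these numbers.

Here the gap moves by 0.3 kcal/mol, which is within the allowance of 1.0 kcal/mol; the 2-pyridyl member has the lower barrier in electronic energy and in free energy alike: the order holds.

How often such an estimate holds was counted on some computed cases of the class; for further cases it may hold less often.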